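How high is the barrier of this step, you ask, when one saddle point seems to carry so many different numbers?

Let us begin with the drawing: `[SH-:9].CC(C)[CH2:6][S+:7](C)C>>CC(C)[CH2:6][SH:9].C[S:7]C`. On the left stand the hydrosulfide anion and a sulfonium cation. C6 is a methylene carbon that carries an isopropyl group on one side and is bonded to S7 on the other. S7 is the positive sulfur, and it also bears two methyl groups. S9 carries the negative charge and one hydrogen. The bond S9-C6 forms and the bond C6-S7 breaks, so a cation and an anion become two neutral molecules.

As drawn, from left to right, this step is a bimolecular nucleophilic substitution at an onium salt by an anion.

Let us hear what a forecaster expected from the structures alone. The forecaster reasoned that the soft sulfur anion should attack C6 with a comparatively low intrinsic barrier. The forecaster expected dimethyl sulfide to be an excellent leaving group. The isopropyl group should raise the barrier somewhat above that of an unbranched primary carbon. The forecaster thought that the polar medium would take away some of the electrostatic drive. The forecaster expected the step to stay exothermic through its loss of charge.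

Every energy needs a convention: unless something else is named, barriers are counted from the separated molecules and given in electronic energy, in a conductor-like polarizable continuum model of acetonitrile, at ωB97M-V/def2-TZVP//B3LYP-D3(BJ)/ma-def2-SVP (with p functions on hydrogen); the geometries were optimised in that medium too.

For our step, the calculation finds a barrier of 19.8 kcal/mol at ωB97M-V/def2-TZVP//B3LYP-D3(BJ)/ma-def2-SVP (with p functions on hydrogen) in a conductor-like polarizable continuum model of acetonitrile, in electronic energy, above the separated molecules. The blind forecast of 14.0 kcal/mol for the barrier in electronic energy above the separated molecules at ωB97M-V/def2-TZVP//B3LYP-D3(BJ)/ma-def2-SVP (with p functions on hydrogen) in a conductor-like polarizable continuum model of acetonitrile came out 5.8 kcal/mol too low.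

Now we can walk through the kinds of energy, one at a time, starting from that bare electronic value. Zero-point energy comes in next, giving a barrier of 19.3 kcal/mol at ωB97M-V/def2-TZVP//B3LYP-D3(BJ)/ma-def2-SVP (with p functions on hydrogen) in a conductor-like polarizable continuum model of acetonitrile, in electronic energy with zero-point energy, above the separated molecules. Enthalpy is the next stop, at a barrier of 19.3 kcal/mol at ωB97M-V/def2-TZVP//B3LYP-D3(BJ)/ma-def2-SVP (with p functions on hydrogen) in a conductor-like polarizable continuum model of acetonitrile, in enthalpy, above the separated molecules. Free energy then brings a barrier of 26.9 kcal/mol at ωB97M-V/def2-TZVP//B3LYP-D3(BJ)/ma-def2-SVP (with p functions on hydrogen) in a conductor-like polarizable continuum model of acetonitrile, in free energy (harmonic, 1 atm), above the separated molecules. A different treatment of the low modes leads to a barrier of 27.5 kcal/mol at ωB97M-V/def2-TZVP//B3LYP-D3(BJ)/ma-def2-SVP (with p functions on hydrogen) in a conductor-like polarizable continuum model of acetonitrile, in free energy (low modes after Grimme, 1 atm), above the separated molecules.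

One choice remains, the standard state. The standard state of a free energy is the reference concentration or pressure at which each dissolved species is taken to stand when that free energy is quoted. On the other standard state, the harmonic treatment yields a barrier of 25.0 kcal/mol at ωB97M-V/def2-TZVP//B3LYP-D3(BJ)/ma-def2-SVP (with p functions on hydrogen) in a conductor-like polarizable continuum model of acetonitrile, in free energy (harmonic, 1 M), above the separated molecules. Its counterpart for the low modes is a barrier of 25.6 kcal/mol at ωB97M-V/def2-TZVP//B3LYP-D3(BJ)/ma-def2-SVP (with p functions on hydrogen) in a conductor-like polarizable continuum model of acetonitrile, in free energy (low modes after Grimme, 1 M), above the separated molecules.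

Next comes the question of where the count starts. Up to here, every value began at the separated molecules. The two partners can also meet in a complex, the minimum at the reactant end of the path. From that start, the saddle point stands at a barrier of 24.6 kcal/mol at ωB97M-V/def2-TZVP//B3LYP-D3(BJ)/ma-def2-SVP (with p functions on hydrogen) in a conductor-like polarizable continuum model of acetonitrile, in electronic energy, above the complex of the two partners. The free-energy count from the same start gives a barrier of 23.7 kcal/mol at ωB97M-V/def2-TZVP//B3LYP-D3(BJ)/ma-def2-SVP (with p functions on hydrogen) in a conductor-like polarizable continuum model of acetonitrile, in free energy (harmonic, 1 M), above the complex of the two partners.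

How far apart do the two zeros lie? Counted from the complex of the two partners the barrier in electronic energy at B3LYP-D3(BJ)/ma-def2-SVP (with p functions on hydrogen) in a conductor-like polarizable continuum model of acetonitrile is 3.9 kcal/mol higher than counted from the separated molecules. One caution: in a basis of this size each partner borrows the other's basis functions once the two are close, which lowers the complex and the transition state by a few kcal/mol against the separated molecules (basis-set superposition).

That leaves the place where the step leads.

The path shows a reaction energy of -19.3 kcal/mol at ωB97M-V/def2-TZVP//B3LYP-D3(BJ)/ma-def2-SVP (with p functions on hydrogen) in a conductor-like polarizable continuum model of acetonitrile, in electronic energy, between the minima at the two ends of the path. The same path has a reaction energy of -16.7 kcal/mol at B3LYP-D3(BJ)/ma-def2-SVP (with p functions on hydrogen) in a conductor-like polarizable continuum model of acetonitrile, in electronic energy, between the minima at the two ends of the path. The step has a reaction energy of -21.3 kcal/mol at ωB97M-V/def2-TZVP//B3LYP-D3(BJ)/ma-def2-SVP (with p functions on hydrogen) in a conductor-like polarizable continuum model of acetonitrile, in electronic energy, between the separate, relaxed molecules of the two sides. On the energy of the whole step, the blind forecast of -31.0 kcal/mol for the reaction energy in electronic energy between the separate, relaxed molecules of the two sides at ωB97M-V/def2-TZVP//B3LYP-D3(BJ)/ma-def2-SVP (with p functions on hydrogen) in a conductor-like polarizable continuum model of acetonitrile came out 9.7 kcal/mol too low.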